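I start with what sits where in the drawing: `[CH:6]#[N+:8][NH-:7].O=[N+]([O-])/[CH:5]=[CH:9]/C1CC1>>O=[N+]([O-])[C@H:5]1[NH:7][N:8]=[CH:6][C@@H:9]1C1CC1`. The alkene `O=[N+]([O-])/[CH:5]=[CH:9]/C1CC1` carries a nitro group on C5 and a cyclopropyl group on C9, and each of these two carbons also holds one hydrogen. The two groups are drawn trans across the C9-C5 double bond. The other partner, `[CH:6]#[N+:8][NH-:7]`, is a chain of three heavy atoms: C6, N8, N7. C6 holds one hydrogen and is triply bonded to N8, which carries a formal plus charge. N7 holds one hydrogen and carries a formal minus charge. Neither end of this chain bears a carbon group.

The step drawn here, read from left to right, is a 1,3-dipolar cycloaddition of a nitrile imine to an alkene.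

Now the bookkeeping, atom by atom. Two new bonds join the partners. C6-C9 forms between the carbon end of the chain and the carbon bearing the cyclopropyl group. N7-C5 forms between the nitrogen end of the chain and the carbon bearing the nitro group. C9-C5 drops to a single bond. C6-N8 goes from the triple bond of the drawing to a double bond. The two formal charges of the chain are gone in the product `O=[N+]([O-])[C@H:5]1[NH:7][N:8]=[CH:6][C@@H:9]1C1CC1`, where N7 is a neutral ring nitrogen that keeps its hydrogen and N8 is a neutral nitrogen double-bonded to C6. The nitro group stays on C5 with its own charges as drawn, and the cyclopropyl ring stays whole on C9. Every atom of both partners ends up in the product.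

Walk round the product ring and it has five members: C5, N7, N8, C6, C9, and back to C5. C5 stands between N7 and C9 and holds the nitro group and one hydrogen. C9 stands between C5 and C6 and holds the cyclopropyl group and one hydrogen. Both carbons are drawn as stereocentres, and the two groups end up on neighbouring ring atoms. C6 keeps its single hydrogen.

At the saddle point the reacting atoms form a ring of five atoms. How far have C6-C9 and N7-C5 come there?

At B3LYP-D3(BJ)/def2-SVP in the gas phase: electronic energies, counted from the complex of the two partners; a bond's progress is the share made of its change in Wiberg bond order between the path's two ends. The barrier comes to 11.1 kcal/mol, the reaction energy to -54.1 kcal/mol. At the saddle point C6-C9 measures 2.19 Å (bond order 0.32) and N7-C5 measures 2.47 Å (bond order 0.19). The 273 steps of its class, computed alike, have a median of 23% for how far the two forming bonds have come at the saddle point, and eight of ten lie between 19% and 26%; here it is 25% on the mean: this step lies at the upper edge of that span, within a point of its end. Halved at the median of their reaction energies, -56.0 kcal/mol, these steps show a median of 22% at the saddle points of the more downhill half and of 25% in the other half: in this class the bonds have come less far at the saddle points of the more downhill steps; this step is of the less downhill half. Beside two other classes computed alike, from the most downhill on, each with its median reaction energy and the median of how far the bonds have come at its saddle points: this step's own class, 273 steps: -56.0 kcal/mol, 23%; 657 steps of the kind a 1,3-dipolar cycloaddition of a diazo compound to an alkene: -23.3 kcal/mol, 34%; 152 steps of the kind a [1,5]-sigmatropic shift of a silyl group around a cyclopentadiene ring: +1.4 kcal/mol, 51%. A next step of this step's class has 4 points to allow for around the class's median: eight of ten or more of its steps keep within that; less far the more downhill that next step is. For steps of this kind the more reliable ωB97M-V/def2-TZVP puts the reaction energy about 7 kcal/mol lower than B3LYP-D3(BJ)/def2-SVP does, which would make it about -61 kcal/mol for this step. At ωB97M-V/def2-TZVP the median reaction energy for this step's class would be about -63 kcal/mol in place of -56.0 kcal/mol. At ωB97M-V/def2-TZVP the median reaction energy for the 1,3-dipolar cycloaddition of a diazo compound to an alkene would be about -31 kcal/mol in place of -23.3 kcal/mol.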